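`C[N+:8]([C-:5](Cl)[CH:3]=[CH2:2])=[CH2:4]>>C[N:8]1[C:5](Cl)=[CH:3][CH2:2][CH2:4]1`

`C[N+:8]([C-:5](c1ccccc1)[CH:3]=[CH2:2])=[CH2:4]>>C[N:8]1[C:5](c2ccccc2)=[CH:3][CH2:2][CH2:4]1`

One class holds both reactions shown: taken from left to right as drawn, either one is a 1,5-electrocyclisation of a C-vinyl azomethine ylide.

The one change between the two structures is the group on C5: the chloro member has a chlorine atom there, the phenyl member a phenyl ring. On the left-hand side of each reaction stands an open chain of five atoms, in the order C2, C3, C5, N8, C4. C2 and C3 are joined by a double bond, and so are N8 and C4. N8 carries a formal positive charge and C5 a formal negative charge. On the right-hand side stands a neutral five-membered ring made of those five atoms. The ring closes through C4-C2, the one new bond, which the left-hand side lacks. No two atoms bonded on the left are unbonded on the right. C3-C2 drops to a single bond, N8-C4 drops to a single bond, and C5-C3 rises to a double bond. The two formal charges are gone. In the chloro member the chlorine atom is bonded directly to C5 on both sides, in the phenyl member a ring carbon of the phenyl group; the changed group thus sits on an atom whose bonds change.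

The same structures, those optimised in the gas phase, are used in both media; neither the kind of energy nor the level changes: each number is an electronic reaction energy at B3LYP-D3(BJ)/def2-SVP; one definition serves both members: right-hand side less left-hand side, taken between the reactant and the product, each at its lowest located minimum; lower means more negative or less positive, and a lower member is named only where the two differ by more than 1.0 kcal/mol.

In the gas phase, -37.5 kcal/mol is computed as the reaction energy of the chloro member, -38.7 kcal/mol as that of the phenyl member, so that the phenyl member lies 1.2 kcal/mol lower.

Taken in a conductor-like polarizable continuum model of acetonitrile, the reaction energy is -34.5 kcal/mol in the chloro member's case and -37.3 kcal/mol in the phenyl member's: a difference of 2.8 kcal/mol, and the phenyl member lies lower.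

Run the phenyl member's reaction forwards and the chloro member's backwards, on paper: the energy of that exchange is the phenyl member's reaction energy less the chloro member's.

As the medium changes, the chloro member's reaction energy shifts by +3.0 kcal/mol, the phenyl member's by +1.4 kcal/mol; the difference reads -1.2 kcal/mol in the gas phase and -2.8 kcal/mol in the conductor-like model of acetonitrile and so changes by 1.6 kcal/mol.

From 112 reactions of this class 154 pairs were formed and counted: a pair's difference changes by a median of 0.7 kcal/mol, against 1.5 kcal/mol for a reaction energy alone, both as sizes; in eight pairs out of ten the change is 1.6 kcal/mol or less; a lower member is named in the gas phase in 132 pairs; in the conductor-like model of acetonitrile that member stays lower in 118, gives way in 1, and the call is too close in 13; this pair is one of the pairs counted for the class.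

If a pair is a new one of this class, the difference in the gas phase is kept as the estimate in the conductor-like model of acetonitrile, with 1.6 kcal/mol either way covering eight cases out of ten; of the 132 ranked pairs the ranking survives in 118; one reaction energy alone shifts by 1.5 kcal/mol in the median, at least double the 0.7 kcal/mol of a difference; the accuracy of the continuum model is not what these counts test.

Carried over unchanged, this pair's difference would be off by 1.6 kcal/mol, within the 1.6 kcal/mol allowed; in the gas phase as in the conductor-like model of acetonitrile, the lower reaction energy belongs to the phenyl member.

How often such an estimate holds was counted on some computed cases of the class; for further cases it may hold less often.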